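`N#CC[N:5]=[N+:1]=[N-:9].CC(=O)N[CH:2]=[CH2:3]`

Let us start with the bonds. Two new bonds have to be made: N5-C3 forms and N9-C2 forms. Nothing as drawn has to break outright; what gives way is multiple-bond character. C3-C2 drops to a single bond, and N1-N9 goes from the cumulated pair of the azide to the plain double bond of the product, while N5-N1 drops to a single bond.

We write the two molecules side by side: the azide `N#CC[N:5]=[N+:1]=[N-:9]`, with a cyanomethyl group on N5, and the alkene `CC(=O)N[CH:2]=[CH2:3]`, whose C2 carries the acetamide nitrogen and whose C3 is the free methylene end. The substituted nitrogen N5 goes to the methylene end C3, and the terminal nitrogen N9 goes to C2, the carbon next to the amide. The product is `CC(=O)N[C@H:2]1[N:9]=[N:1][N:5](CC#N)[CH2:3]1`.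

At the saddle point the reacting atoms N5, N1, N9, C2 and C3 form a ring of five atoms. That saddle point, and the minima on both sides of it, were optimised at B3LYP-D3(BJ)/def2-SVP in the gas phase; every other level we bring in is a single point on those same geometries.

Now the questions we put on the board. How high is the climb from the separated azide and alkene? What does the reaction give back once the product is made? And how does each answer read when we change the level?

One convention before any energy: energies are given in electronic energy at B3LYP-D3(BJ)/def2-SVP in the gas phase, unless something else is named, and a barrier is counted from the separated molecules.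

For the climb, the barrier in electronic energy above the separated molecules in the gas phase, always with the saddle point and the minima on both sides as optimised at B3LYP-D3(BJ)/def2-SVP, comes to 12.8 kcal/mol at B3LYP-D3(BJ)/def2-SVP, 21.1 kcal/mol at M06-2X/def2-TZVP and 21.8 kcal/mol at ωB97X-D/def2-TZVP.

We take the two single-point levels in turn. For the one, set against B3LYP-D3(BJ)/def2-SVP, M06-2X/def2-TZVP//B3LYP-D3(BJ)/def2-SVP raises the barrier, counted from the separated molecules, by 8.4 kcal/mol, both in electronic energy in the gas phase. For the other, set against B3LYP-D3(BJ)/def2-SVP, ωB97X-D/def2-TZVP//B3LYP-D3(BJ)/def2-SVP raises the barrier, counted from the separated molecules, by 9.0 kcal/mol, both in electronic energy in the gas phase.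

Then the other side of the step. With the geometry's own level we get a reaction energy of -28.1 kcal/mol in electronic energy between the separate, relaxed molecules of the two sides at B3LYP-D3(BJ)/def2-SVP in the gas phase. Next on the board stands a reaction energy of -28.1 kcal/mol in electronic energy between the separate, relaxed molecules of the two sides at M06-2X/def2-TZVP//B3LYP-D3(BJ)/def2-SVP in the gas phase. Beneath it we write a reaction energy of -28.9 kcal/mol in electronic energy between the separate, relaxed molecules of the two sides at ωB97X-D/def2-TZVP//B3LYP-D3(BJ)/def2-SVP in the gas phase.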